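The forecaster saw the structures and the bonds that change, along with the level and the medium asked for, and it saw no computed number at all. This is the drawing that a chemist gets to work from: `C[C@@:6]1([CH:8]=O)[CH:1]=[CH:5][CH:2]=[C:7]1F>>C[C:6]1=[C:7](F)[CH:2]=[CH:5][C@H:1]1[CH:8]=O`. As drawn, from left to right, this step is a [1,5]-sigmatropic shift of an acyl group around a cyclopentadiene ring.

Read off the drawing, the ring has five carbons. C6 is its saturated carbon and carries the methyl group and the formyl group, whose carbonyl carbon is C8. C7 carries the fluorine, and C1 is the ring neighbour of C6 on the other side. C8-C6 breaks and C8-C1 forms in the same step, so the formyl group moves to C1 while the methyl group stays on C6. C6-C7 rises to a double bond, C5-C2 rises to a double bond, C1-C5 drops to a single bond and C2-C7 drops to a single bond.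

The forecaster thought a migrating formyl group a favourable case. It reasoned that the carbonyl carbon would offer a low-lying empty orbital of its own pi system. With that orbital C8 should be able to bridge C1 and C6 while taking electron density from the ring. The barrier should then be much lower than for a methyl shift, and it should be somewhat lower than for a hydrogen shift. The methyl group on C6 was thought to help a little as its bond to C8 loosened. The forecaster judged C1 and C6 to be neighbours of like character. The transition state should then be a nearly symmetric bridged structure, and both partial bonds should be long. C8 would stand roughly equidistant from C1 and C6, which would place the transition state centrally along the path.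

Now to the calculation. Here the level is ωB97X-D/def2-TZVP//B3LYP-D3(BJ)/def2-SVP in the gas phase, energies are told in electronic energy and a barrier is measured from the reactant at its lowest located minimum, save where something else is named. For this step the calculation gives a barrier that comes to 14.2 kcal/mol above the reactant at its lowest located minimum, in electronic energy at ωB97X-D/def2-TZVP//B3LYP-D3(BJ)/def2-SVP in the gas phase. The blind forecast of 23.0 kcal/mol for the barrier in electronic energy above the reactant at its lowest located minimum at ωB97X-D/def2-TZVP//B3LYP-D3(BJ)/def2-SVP in the gas phase proved 8.8 kcal/mol too high. The step as a whole carries a reaction energy that comes to -3.3 kcal/mol between the reactant and the product, each at its lowest located minimum, in electronic energy at ωB97X-D/def2-TZVP//B3LYP-D3(BJ)/def2-SVP in the gas phase.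

Next come the two bonds at C8, the ones a chemist would draw with dashes. The breaking bond begins with C8-C6 measuring 1.55 Å at the reactant end of the path, and the saddle point has C8-C6 measuring 1.83 Å at the transition state. The forecast of 2.15 Å for C8-C6 proved 0.32 Å too long. For the forming bond the path ends with C8-C1 measuring 1.53 Å at the product end of the path, and the saddle point has C8-C1 measuring 1.85 Å at the transition state. The forecast of 2.15 Å for C8-C1 proved 0.30 Å too long. Side by side, C8-C1 at the transition state, 1.85 Å, and C8-C6, 1.83 Å, are about the same.

Lengths are one way to read a saddle point, and bonding is another. By bond order is meant the Wiberg bond order in the IAO basis, by charge the IAO charge, at B3LYP-D3(BJ)/def2-SVP. The two bonds at C8 stand at a bond order of 0.47 for C8-C6 at the transition state and a bond order of 0.46 for C8-C1. Around the ring, the calculation has a bond order of 1.23 for C6-C7 and a bond order of 1.42 for C5-C2. Beside these stand a bond order of 1.33 for C1-C5 and a bond order of 1.40 for C2-C7.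

How far have the two bonds at C8 come by this point? C8-C6 has made 49% of its change in bond order, and C8-C1 has made 47% of its change in bond order. The two forming and breaking bonds have made 48% of their change in bond order on average. At the transition state, C8-C6 and C8-C1 are about equally far along. Along the path C8-C6 and C8-C1 change together, and the path runs in one stage. On where the saddle point lies along the path, the blind forecast that the transition state would be central holds: the saddle point is central.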